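`[CH3:8][OH:3].FC(F)(F)[C:7](c1ccccn1)=[O:5]`

The carbonyl carbon C7 of the ketone carries a trifluoromethyl group and a pyridine ring, attached through the ring carbon next to the nitrogen, and its oxygen is O5. The carbon C8 of methanol carries three hydrogens, H8 among them, and the oxygen O3, which holds H3. The reaction as drawn is `[CH3:8][OH:3].FC(F)(F)[C:7](c1ccccn1)=[O:5]>>[CH2:8]=[O:3].FC(F)(F)[C@H:7](c1ccccn1)[OH:5]`. As drawn, from left to right, this step is an uncatalysed transfer of two hydrogens from an alcohol to a carbonyl group. H8 passes from C8 to C7: H8-C8 breaks and H8-C7 forms. H3 passes from O3 to O5: O3-H3 breaks and H3-O5 forms. In the methanol part, C8-O3 rises to a double bond, giving formaldehyde, `[CH2:8]=[O:3]`. In the ketone part, C7-O5 drops to a single bond, giving the alcohol `[OH:5][C@@H:7](c1ccccn1)C(F)(F)F`. There C7 bears four different groups: the former H8, the oxygen O5 with the former H3 on it, the trifluoromethyl group and the pyridine ring. C7 is now a stereocentre, and the product is drawn as one mirror-image form. The level is B3LYP-D3(BJ)/def2-SVP throughout, and the kind of energy is electronic; barriers are heights above the separated molecules; the structures are the gas-phase ones throughout, and a solvent model is laid on them in single-point calculations. The barrier of this step is 19.7 kcal/mol in the gas phase, 21.2 kcal/mol in a conductor-like polarizable continuum model of toluene; that makes a shift of +1.5 kcal/mol. In the class as counted, 249 steps, the median of the shifts is +1.4 kcal/mol, and +1.0 kcal/mol to +1.7 kcal/mol is the span of eight in ten; this step belongs to those counted and lies within that span. Should a further step of the class come up, add 1.4 kcal/mol to its barrier in the gas phase to estimate the one in the conductor-like model of toluene; the margin that goes with the estimate is 0.4 kcal/mol, the farthest that the span runs from its median; such a margin leaves the continuum model's own error aside. With this step's own numbers the rule reads 19.7 kcal/mol plus 1.4 kcal/mol, or 21.1 kcal/mol, beside 21.2 kcal/mol computed in the conductor-like model of toluene, so that 0.1 kcal/mol lies between the two, inside the margin; the barrier in the gas phase, left as it is, lies 1.5 kcal/mol from the value computed in the conductor-like model of toluene. On the same geometries the more reliable ωB97M-V/def2-TZVP gives this step a gas-phase barrier of 28.5 kcal/mol.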